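On seeing `COC[C:8]1=[CH:7][C:9](=O)[C@H:4]1[Si](C)(C)C>>COC/[C:8]([CH:7]=[C:9]=O)=[CH:4]/[Si](C)(C)C` the forecaster thought of a four-membered ring that would open under heat alone. The ring holds C4, C7, C8 and C9. C9 carries the carbonyl oxygen, C4 carries the trimethylsilyl group and a hydrogen, and C8 carries the methoxymethyl group. C7 is the remaining alkene carbon of the ring, double-bonded to C8 and joined to C9.

Which bonds have to change? C9-C4 breaks, and it is the one bond lost. C9-C7 rises to a double bond, so C9 ends up double-bonded to both C7 and its oxygen. C8-C4 rises to a double bond, and C7-C8 drops to a single bond. The step drawn here, read from left to right, is an electrocyclic ring opening of a cyclobutenone to a vinylketene.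

What should the step cost, and where should its transition state lie? The forecaster argued that losing the four-membered ring and gaining a conjugated ketene should make the step strongly exothermic. That release of energy would pull the transition state toward the reactant side. The forecaster reasoned that the silyl group on C4 should act as a good donor and ease the breaking terminus. It expected a barrier below that of the bare ring for that reason. It judged that the methoxymethyl group on C8 should matter little. At the transition state the forecaster pictured C9-C4 as stretched, with the ring still partly intact and the structure intermediate. The forecaster concluded that the transition state would be central.

How far does C9-C4 stretch at the saddle point? The path opens with a C9-C4 distance of 1.57 Å at the reactant end of the path and arrives at a C9-C4 distance of 2.14 Å at the transition state. The forecast of 2.12 Å for C9-C4 came out 0.02 Å too short, which counts as a hit.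

With the geometry settled, how high is the climb to that saddle point? Energies are given in electronic energy at ωB97X-D/def2-TZVP//B3LYP-D3(BJ)/def2-SVP in the gas phase, unless something else is named, and a barrier is counted from the minimum at the reactant end of the path. The calculation finds a barrier in electronic energy above the minimum at the reactant end of the path at ωB97X-D/def2-TZVP//B3LYP-D3(BJ)/def2-SVP in the gas phase that comes to 24.4 kcal/mol. The blind forecast of 24.0 kcal/mol for the barrier in electronic energy above the minimum at the reactant end of the path at ωB97X-D/def2-TZVP//B3LYP-D3(BJ)/def2-SVP in the gas phase came out 0.4 kcal/mol too low, which counts as a hit.

What separates the two ends of the path? Here the computed profile arrives at a reaction energy in electronic energy between the minima at the two ends of the path at ωB97X-D/def2-TZVP//B3LYP-D3(BJ)/def2-SVP in the gas phase that comes to 1.9 kcal/mol.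

How far have the bonds come at the saddle point, and does the change run in one go? Bond orders are Wiberg bond orders in the IAO basis and charges are IAO charges, at B3LYP-D3(BJ)/def2-SVP. The breaking bond shows a C9-C4 bond order of 0.42 at the transition state, and C9-C4 has made 58% of its change in bond order. The three other bonds that change carry a C9-C7 bond order of 1.34, a C8-C4 bond order of 1.33 and a C7-C8 bond order of 1.38. Along the path the bonds change in one stage. The blind forecast that the transition state would be central holds: the transition state is central.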